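The first thought on seeing `CC(C)C[C@H:4]1[CH:7]=[CH:5][CH2:9][S@:1](=O)[O:2]1>>CC(C)C/[CH:4]=[CH:7]/[CH:5]=[CH2:9].O=[S:1]=[O:2]` would be of a ring that unzips. The step drawn here, read from left to right, is a retro-hetero-Diels-Alder loss of sulfur dioxide from a sultine to a diene. Read from the drawing, the sultine `CC(C)C[C@H:4]1[CH:7]=[CH:5][CH2:9][S@:1](=O)[O:2]1` has a six-membered ring running S1, O2, C4, C7, C5, C9 and back to S1. C4 bears the isobutyl group, C7 and C5 share the ring's double bond, and S1 carries a further oxygen outside the ring. Two bonds break, C9-S1 and C4-O2. C7-C4, C9-C5 and S1-O2 rise to double bonds, C5-C7 drops to a single bond, and the fragments are the diene `C=C/C=C/CC(C)C` and sulfur dioxide `O=S=O`.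

The forecaster reasoned that both breaking bonds were weak and polar. Both fragments should be strongly stabilized, so the barrier should be moderate. The forecaster argued that sulfur-carbon bonds start out longer, so the C9-S1 distance should be the larger of the two at the transition state. Both breaking bonds should be clearly extended at that point, while the diene conjugation should be only partly developed. The products looked strongly favoured to the forecaster, so the transition state should not be late. The forecaster concluded that it would stand roughly midway along the path.

The search on the energy surface ends at a transition state with a single imaginary frequency of 342i cm-1, and the path runs in one stage. The ring opening begins from a C9-S1 distance of 1.91 Å at the reactant end of the path and arrives at a C9-S1 distance of 2.28 Å at the transition state. The forecast of 2.40 Å for C9-S1 came out 0.12 Å too long, which counts as a hit. The other breaking bond begins from a C4-O2 distance of 1.46 Å at the reactant end of the path and arrives at a C4-O2 distance of 1.97 Å at the transition state. The forecast of 2.05 Å for C4-O2 came out 0.08 Å too long, which counts as a hit.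

The electronic picture comes next, and the charges are IAO charges and the bond orders are of Wiberg's kind, in the IAO basis, at B3LYP-D3(BJ)/def2-SVP. The transition state has C9-S1 with a bond order of 0.43 at the transition state and C4-O2 with a bond order of 0.39. Around these two stand C9-C5 with a bond order of 1.38, C7-C4 with a bond order of 1.35 and C5-C7 with a bond order of 1.48. The ring oxygen O2 starts with -0.56 e on O2 at the reactant end of the path and arrives at -0.68 e on O2 at the transition state. Its neighbour S1 starts with 1.24 e on S1 at the reactant end of the path and arrives at 1.25 e on S1 at the transition state. C9-S1 stands at 50% of its change in bond order, and C4-O2 stands at 57% of its change in bond order. The two breaking bonds have made 54% of their change in bond order on average. The blind forecast that the transition state would be central holds: the saddle point is central.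

Energy remains. What follows is electronic energy at ωB97M-V/def2-TZVP on geometries from B3LYP-D3(BJ)/def2-SVP in the gas phase wherever nothing else is named, with each barrier counted from the minimum at the reactant end of the path. The balance of the whole step is a reaction energy in electronic energy between the minima at the two ends of the path at ωB97M-V/def2-TZVP//B3LYP-D3(BJ)/def2-SVP in the gas phase that comes to 5.1 kcal/mol. By this measure and at this level, the products lie higher in energy than the forecaster expected in calling them strongly favoured. The climb comes out as a barrier of 21.1 kcal/mol in electronic energy above the minimum at the reactant end of the path at ωB97M-V/def2-TZVP//B3LYP-D3(BJ)/def2-SVP in the gas phase. The blind forecast of 25.0 kcal/mol for the barrier in electronic energy above the minimum at the reactant end of the path at ωB97M-V/def2-TZVP//B3LYP-D3(BJ)/def2-SVP in the gas phase came out 3.9 kcal/mol too high.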